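`CC(=O)OC[C:8]1=[C:1](C(F)(F)F)[CH2:3][S:7](=O)(=O)[CH2:5]1`

Let us start at the board with what sits around the ring. The ring on the left of the drawing has five atoms. C1 and C8 share the ring double bond. C1 carries the trifluoromethyl group and C8 carries the acetoxymethyl group. C3 stands next to C1, C5 stands next to C8, and both are bare methylene carbons bonded to S7. S7 itself carries two oxygens.

Here is the step as drawn: `CC(=O)OC[C:8]1=[C:1](C(F)(F)F)[CH2:3][S:7](=O)(=O)[CH2:5]1>>CC(=O)OC[C:8]([C:1](C(F)(F)F)=[CH2:3])=[CH2:5].O=[S:7]=O`.

The step drawn here, read from left to right, is a cheletropic loss of sulfur dioxide from a 3-sulfolene to a diene.

Two bonds break, C3-S7 and C5-S7, and S7 leaves with both of its oxygens. On the right, C3-C1 rises to a double bond, C8-C5 rises to a double bond, and C1-C8 drops to a single bond.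

What should we make of this from the structures alone? The forecaster reasoned, mistakenly, that the electrons of the two breaking bonds would flow into the ring double bond; they in fact go into the diene's new π system and a lone pair on S7. It concluded that the change would run in one stage with one transition state. The forecaster argued that the trifluoromethyl group on C1 would favor a shift of electron density out of C3-S7 toward C1. The acetoxymethyl group on C8 was thought to be nearly neutral electronically. The forecaster expected C3-S7 to change before C5-S7. It expected that lead to be slight. The forecaster reasoned that the bonds to S7 would be strong and would have to stretch at once; it guessed the height of the barrier from that. The forecaster expected S7 to be still bonded at the transition state. The forecaster pictured that point as central between the two ends.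

Now we walk the path from the reactant end, and we need our conventions on the board. For that walk, energies are given in electronic energy at B3LYP-D3(BJ)/def2-SVP in the gas phase, unless something else is named, and a barrier is counted from the minimum at the reactant end of the path. The bond orders are of Wiberg's kind, in the IAO basis and the charges are IAO charges.

Our eyes go to S7 and its two bonds, C3-S7 and C5-S7. 1% into the stretch of the path in which the bonds change, the electronic energy at B3LYP-D3(BJ)/def2-SVP in the gas phase stands at 7.1 kcal/mol above the minimum at the reactant end of the path; C3-S7 is 1.88 Å long (bond order 0.70), C5-S7 is 1.86 Å long (0.71).

Where does the transition state lie? The transition state lies at 50% of the stretch of the path in which the bonds change. The blind forecast that the transition state would be central holds: judged by how far the bond changes have come, the transition state is central.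

The climb to that point comes out as a barrier in electronic energy above the minimum at the reactant end of the path at B3LYP-D3(BJ)/def2-SVP in the gas phase that comes to 22.6 kcal/mol. Beside it stands a barrier in electronic energy above the minimum at the reactant end of the path at ωB97M-V/def2-TZVP//B3LYP-D3(BJ)/def2-SVP in the gas phase that comes to 36.5 kcal/mol. On the height of the climb, the blind forecast of 33.0 kcal/mol for the barrier in electronic energy above the minimum at the reactant end of the path at B3LYP-D3(BJ)/def2-SVP in the gas phase lies 10.4 kcal/mol over the calculated value.

Do C3-S7 and C5-S7 change at once or one after the other? C3-S7 reaches half of its change at 43% of the stretch of the path in which the bonds change, and C5-S7 reaches half of its change at 50% of that stretch. The blind forecast that C3-S7 would change before C5-S7 along the path has the numbers leaning in its favor: they put C3-S7 ahead, though not by enough on every measure for a firm call. The forecast that the path would run in one stage holds: along the path the bonds change in one stage.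

Back to S7 on the far side of the transition state, with C3 and C5 as its partners. 75% into the stretch of the path in which the bonds change, the electronic energy at B3LYP-D3(BJ)/def2-SVP in the gas phase stands at 17.0 kcal/mol above the minimum at the reactant end of the path; C3-S7 is 2.67 Å long (bond order 0.10), C5-S7 is 2.55 Å long (0.15). The point at 75% of that stretch is not the path's end: its energy stands 14.1 kcal/mol above the minimum at the product end of the path. The calculation gives a reaction energy in electronic energy between the minima at the two ends of the path at B3LYP-D3(BJ)/def2-SVP in the gas phase that comes to 2.9 kcal/mol. With the geometries unchanged, a better level, ωB97M-V/def2-TZVP, gives this step a reaction energy of +14.9 kcal/mol.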